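The opening thought on seeing the structures concerns the drawn change, `C1CC([C:3]#[C:1][CH2:4][S:5][CH:7]=[CH2:2])C1>>C1CC([C:3]([CH2:2][CH:7]=[S:5])=[C:1]=[CH2:4])C1`. The step drawn here, read from left to right, is a propargyl Claisen-type [3,3]-sigmatropic rearrangement to an allene. The chain runs from the vinyl end C2 through C7 and S5 to C4, and on through C1 to C3. The cyclobutane ring on C3 takes no part in the drawn bond changes. The bond C2-C3 forms and S5-C4 breaks. C7-S5 rises to a double bond and C2-C7 drops to a single bond. C4-C1 rises to a double bond and C1-C3 drops to a double bond. Closing C2-C3 joins the two ends of this chain, so the six atoms C2, C7, S5, C4, C1 and C3 form the ring of the transition state.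

The forecaster pictured both bond changes in one cyclic transition state. It expected no intermediate and a single barrier. The forecaster reasoned that the long and weak bond from sulfur to carbon should stretch more easily than a carbon-oxygen bond, and that this should lower the barrier. It expected some cost from bending the linear alkyne carbons toward the allene, and that cost should add to the barrier. The forecaster thought the forming bond would still be long at the transition state. It reasoned that the breaking bond would stretch from a long single bond. The forecaster argued that the weak pi bond between carbon and sulfur in the product should give only a mild drive. The forecaster reasoned that this mild drive should keep the transition state from shifting strongly toward reactant. It inferred that near-balanced bond making and breaking should place the transition state midway between reactant and product.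

How high is the climb? Energies need a convention: the level is ωB97M-V/def2-TZVP//B3LYP-D3(BJ)/def2-SVP in the gas phase, the energies are given in electronic energy and a barrier is counted from the reactant at its lowest located minimum, unless something else is named. The climb out of `[CH2:2]=[CH:7][S:5][CH2:4][C:1]#[C:3]C1CCC1` comes to a 27.2 kcal/mol barrier at ωB97M-V/def2-TZVP//B3LYP-D3(BJ)/def2-SVP in the gas phase, in electronic energy, above the reactant at its lowest located minimum. The blind forecast of 27.0 kcal/mol for the barrier in electronic energy above the reactant at its lowest located minimum at ωB97M-V/def2-TZVP//B3LYP-D3(BJ)/def2-SVP in the gas phase proved 0.2 kcal/mol too low, which counts as a hit. Beyond the saddle point lies `[CH2:4]=[C:1]=[C:3]([CH2:2][CH:7]=[S:5])C1CCC1`, with a reaction energy of -4.5 kcal/mol at ωB97M-V/def2-TZVP//B3LYP-D3(BJ)/def2-SVP in the gas phase, in electronic energy, between the reactant and the product, each at its lowest located minimum. The path has a single stage, and the saddle point has a single imaginary frequency of 405i cm-1. C2-C3 makes up 69% of the stretching of the two forming and breaking bonds in the imaginary mode, and S5-C4 makes up 31% of the stretching of the two forming and breaking bonds in the imaginary mode.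

The geometry comes next. For the breaking bond, the optimised path has S5-C4 measuring 1.85 Å at the reactant end of the path and then S5-C4 measuring 2.32 Å at the transition state. The forecast of 2.45 Å for S5-C4 proved 0.13 Å too long, which counts as a hit. For the forming bond, the optimised structures have C2-C3 measuring 1.52 Å at the product end of the path and C2-C3 measuring 2.09 Å at the transition state. The forecast of 2.25 Å for C2-C3 proved 0.16 Å too long.

The electronic structure of the saddle point remains. By bond order is meant the Wiberg bond order in the IAO basis, by charge the IAO charge, at B3LYP-D3(BJ)/def2-SVP. The two drawn changes appear as C2-C3 with a bond order of 0.39 at the transition state and S5-C4 with a bond order of 0.47. The sulfur side of the ring shows C7-S5 with a bond order of 1.41 and C2-C7 with a bond order of 1.50. The alkyne side shows C4-C1 with a bond order of 1.47 and C1-C3 with a bond order of 2.30. Among the charges stand S5 with a charge of 0.16 e at the reactant end of the path and S5 with a charge of -0.02 e at the transition state. How far has each bond come? C2-C3 stands at 40% of its change in bond order, and S5-C4 stands at 51% of its change in bond order. On average the two forming and breaking bonds stand at 46% of their change in bond order. The blind forecast that the transition state would be central holds: the transition state is central.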